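Look at the groups around the reacting atoms in this reaction: `CS[C:5](=[S:4])[O:9][c:7]1cccc(Br)c1>>CS[C:5]([S:4][c:7]1cccc(Br)c1)=[O:9]`. The step drawn here, read from left to right, is a 1,3 shift of an aryl group from oxygen to sulfur in O-aryl thiono compounds. What does C5 carry in the reactant, `CS[C:5](=[S:4])[O:9][c:7]1cccc(Br)c1`? Three neighbours: a methylthio group, S4 as a doubly bonded sulfur, and O9 as a singly bonded oxygen. And O9? It links C5 to C7, a carbon of the benzene ring. What does S4 bear? Only C5. Where is the bromine? You find it on the ring carbon meta to C7, with one ring carbon between the two. The remaining four ring carbons each carry a hydrogen. Which bonds change? C7-O9 breaks and C7-S4 forms, while O9-C5 rises to a double bond and C5-S4 drops to a single bond. The product, `CS[C:5](=[O:9])[S:4][c:7]1cccc(Br)c1`, has O9 as a carbonyl oxygen on C5, and S4 now links C5 to the aryl ring. Electronic energies in the gas phase, barriers from the reactant at its lowest located minimum; both levels on geometries from B3LYP-D3(BJ)/def2-SVP. 40.0 kcal/mol at B3LYP/def2-SVP, 39.8 kcal/mol at B3LYP-D3(BJ)/def2-SVP: this step's barrier moves by -0.2 kcal/mol between the two. The moves of 253 steps computed alike in its class have the median -0.2 kcal/mol; eight of ten of those steps lie between -0.5 kcal/mol and +0.3 kcal/mol: this step lies inside that span. -0.2 kcal/mol: so small is the class's median move between B3LYP/def2-SVP and B3LYP-D3(BJ)/def2-SVP; for a next step of this class computed alike the allowance is what matters, 0.5 kcal/mol around the barrier at B3LYP/def2-SVP with the median added; eight of ten or more of the counted steps lay inside. With nothing added this step's barriers at B3LYP/def2-SVP and at B3LYP-D3(BJ)/def2-SVP lie 0.2 kcal/mol apart; the sum with the median is 39.8 kcal/mol, 0.0 kcal/mol the distance left: within the allowance. The 253 steps counted include this step.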